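How far along its path does the saddle point of this step lie, and where does that place stand among the steps of its class?

At the reactant end of the path, before any bond has started to change, two separate molecules are present, and the step as drawn is `O=c1o[cH:8][cH:4][cH:9][c:5]1F.OC[C:7]#[CH:1]>>O=C1O[C@H:8]2[CH:4]=[CH:9][C@:5]1(F)[C:7](CO)=[CH:1]2`.

As drawn, from left to right, this step is a Diels-Alder reaction of a 2-pyrone with an alkyne.

The pyrone `O=c1o[cH:8][cH:4][cH:9][c:5]1F` is a six-membered ring of five carbons and one oxygen, with a carbonyl group on the carbon next to the ring oxygen. The four remaining ring carbons make up the diene, which runs C5, C9, C4, C8. C5 carries the fluorine and stands next to the carbonyl carbon. C9 and C4 carry one hydrogen each. C8 carries one hydrogen and is bonded to the ring oxygen. The two ends of the diene therefore differ as drawn: C5 bears fluorine and the carbonyl carbon, and C8 bears hydrogen and the ring oxygen.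

The alkyne `[CH:1]#[C:7]CO` has its triple bond between C7 and C1. C7 carries the hydroxymethyl group, a methylene with a hydroxyl on it, and C1 is the terminal carbon, with one hydrogen. Of the four carbons that take a new bond, C5 and C7 carry no hydrogen, and C8 and C1 carry one each.

Two bonds form. C5-C7 forms between the carbon bearing fluorine and the carbon bearing the hydroxymethyl group. C8-C1 forms between the carbon beside the ring oxygen and the terminal carbon of the alkyne. As drawn, no bond breaks. The bonds of the diene and the alkyne are redrawn: C9-C4 rises to a double bond, C5-C9 drops to a single bond, C4-C8 drops to a single bond, and C7-C1 drops to a double bond.

In the product `O=C1O[C@H:8]2[CH:4]=[CH:9][C@:5]1(F)[C:7](CO)=[CH:1]2`, C5 and C8 are joined by three bridges of two atoms each: C9 and C4 with their double bond, C7 and C1 with theirs, and the carbonyl carbon with the ring oxygen. C5 now holds fluorine, the carbonyl carbon, C9 and C7. C8 holds hydrogen, the ring oxygen, C4 and C1. The hydroxymethyl group stays on C7, and the hydrogen stays on C1.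

A bond's progress is the share made of its change in Wiberg bond order from end to end of the path; the energies, electronic, in the gas phase, at B3LYP-D3(BJ)/def2-SVP, count from the complex of the two partners.

26.6 kcal/mol up to the saddle point, -29.2 kcal/mol from end to end of the path.

At the saddle point C5-C7 measures 2.36 Å (bond order 0.25) and C8-C1 measures 2.11 Å (bond order 0.39).

At the saddle point the two forming bonds have come 33% of their way on the mean; its class, 375 steps computed alike, has a median of 33%, with eight of ten from 31% to 34%: this step lies at that median.

These steps split at their median reaction energy, -32.2 kcal/mol: the more downhill half has its saddle points at a median of 32%, the other half at 34%: in this class the bonds have come less far at the saddle points of the more downhill steps; this step is of the less downhill half.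

Three classes computed alike, in the order of their median reaction energies, each with that median and with the median of how far the bonds have come at its saddle points: 263 steps of the kind a 1,3-dipolar cycloaddition of an azomethine ylide to an alkene: -43.1 kcal/mol, 26%; this step's own class, 375 steps: -32.2 kcal/mol, 33%; 237 steps of the kind a loss of carbon dioxide from a 1,3,4-oxathiazol-2-one to a nitrile sulfide: +8.3 kcal/mol, 62%.

In this step's class the bonds have come within 2 points of the class's median in eight of ten or more of the steps: so much to allow for on a next step of the class; less far the more downhill that next step is.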